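Start with the drawing: `C/[C:10]([CH3:6])=[C:7](\C)[N-:1][N+:9]#[C:2]c1cccc([N+](=O)[O-])c1>>C[C:10](=[CH2:6])/[C:7](C)=[N:1]\[N:9]=[CH:2]\c1cccc([N+](=O)[O-])c1`. C2, the nitrile carbon, bears a phenyl ring with a nitro group in the meta position and is triply bonded to N9, which carries the formal plus charge. N1, bonded to N9, carries the formal minus charge. N1 sits on C7, which bears a methyl group and is double-bonded to C10. C10 bears two methyl groups, and C6 is the carbon of one of them, with H6 among its hydrogens.

What changes between the two sides? The new bond H6-C2 forms and H6-C6 breaks. As drawn, C6-C10 rises to a double bond, C7-N1 rises to a double bond, C10-C7 drops to a single bond, and C2-N9 drops to a double bond.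

As drawn, from left to right, this step is a [1,6] shift of hydrogen from a methyl group, cis to the dipole on the far carbon of the vinyl group, to the nitrile carbon of an N-vinyl nitrile imine, giving an azine.

This shift is one of two rival steps of this nitrile imine, and this calculation does not show it to beat the other, ring closure to a 4H-pyrazole.

How high is the barrier of this shift, from which point is it counted, and what do other levels and media make of the same saddle point? Where does the step end?

Height comes first. For what comes next, unless something else is named, barriers are counted from the reactant at its lowest located minimum and given in electronic energy, in the gas phase, at ωB97M-V/def2-TZVP//B3LYP-D3(BJ)/def2-SVP. The calculation finds for this shift a barrier that comes to 22.5 kcal/mol above the reactant at its lowest located minimum, in electronic energy at ωB97M-V/def2-TZVP//B3LYP-D3(BJ)/def2-SVP in the gas phase.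

From where is the count made? The reactant has its lowest minimum, and the path has a minimum of its own at its reactant end. Taking that second starting point, the same saddle point carries a barrier that comes to 20.3 kcal/mol above the minimum at the reactant end of the path, in electronic energy at ωB97M-V/def2-TZVP//B3LYP-D3(BJ)/def2-SVP in the gas phase.

What do other levels make of the same structures? Keeping the structures of the saddle point and of the minima on both sides as B3LYP-D3(BJ)/def2-SVP gave them, the barrier in electronic energy above the reactant at its lowest located minimum in the gas phase is 22.8 kcal/mol at B3LYP-D3(BJ)/def2-SVP, 26.3 kcal/mol at M06-2X/def2-TZVP, 21.5 kcal/mol at ωB97X-D/6-311+G(d,p), 23.0 kcal/mol at ωB97X-D/def2-TZVP and 22.5 kcal/mol at ωB97M-V/def2-TZVP.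

How does each of these stand against the level of the geometry? Take the shifts one by one. In electronic energy in the gas phase, the change from B3LYP-D3(BJ)/def2-SVP to M06-2X/def2-TZVP//B3LYP-D3(BJ)/def2-SVP raises the barrier, counted from the reactant at its lowest located minimum, by 3.5 kcal/mol. Next, in electronic energy in the gas phase, the change from B3LYP-D3(BJ)/def2-SVP to ωB97X-D/6-311+G(d,p)//B3LYP-D3(BJ)/def2-SVP lowers the barrier, counted from the reactant at its lowest located minimum, by 1.3 kcal/mol. Finally, in electronic energy in the gas phase, the change from B3LYP-D3(BJ)/def2-SVP to ωB97X-D/def2-TZVP//B3LYP-D3(BJ)/def2-SVP moves the barrier, counted from the reactant at its lowest located minimum, by 0.2 kcal/mol: the two values count as about the same.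

Does a continuum medium move the barrier? Four media are at hand, two for each of two solvents. The barrier, counted from the reactant at its lowest located minimum, moves by 0.4 kcal/mol on the way from the gas phase into a conductor-like polarizable continuum model of acetonitrile, at B3LYP-D3(BJ)/def2-SVP, in electronic energy: the two values count as about the same. Beside it, the barrier, counted from the reactant at its lowest located minimum, moves by 0.0 kcal/mol on the way from the gas phase into the SMD (solvation model based on density) continuum model of acetonitrile, at B3LYP-D3(BJ)/def2-SVP, in electronic energy: the two values count as about the same. Turning to the other solvent, the barrier, counted from the reactant at its lowest located minimum, moves by 0.2 kcal/mol on the way from the gas phase into a conductor-like polarizable continuum model of toluene, at B3LYP-D3(BJ)/def2-SVP, in electronic energy: the two values count as about the same. Finally, the barrier, counted from the reactant at its lowest located minimum, moves by 0.4 kcal/mol on the way from the gas phase into the SMD (solvation model based on density) continuum model of toluene, at B3LYP-D3(BJ)/def2-SVP, in electronic energy: the two values count as about the same.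

Where does the step lead? It ends in the azine `[CH2:6]=[C:10](C)/[C:7](C)=[N:1]\[N:9]=[CH:2]\c1cccc([N+](=O)[O-])c1`, with the former H6 now on C2.

The shift has a -25.8 kcal/mol reaction energy between the minima at the two ends of the path, in electronic energy at B3LYP-D3(BJ)/def2-SVP in the gas phase.

The step carries a -33.4 kcal/mol reaction energy between the minima at the two ends of the path, in electronic energy at ωB97M-V/def2-TZVP//B3LYP-D3(BJ)/def2-SVP in the gas phase.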